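The moving part in each molecule here is a single bond that joins a chlorine-bearing benzene ring to a fused heterocycle. In each the step is a biaryl-type turn through the plane. The labels on each drawing mark the axis, the atoms around it and the atoms bearing the hydrogens that meet during the turn. The origin of both geometries and energies is a neural network potential, OrbMol v2.

`C1CC1NC(c1cc(c(C)cc1)-c1cc2[c:6]([n:7](-[c:4]3[cH:1]ccc[c:8]3Cl)[n:3]c2)n([CH3:5])c1=O)=O`, case A, carries its benzene ring on N7, a nitrogen of a five-membered ring fused to a pyridone; the pyridone nitrogen holds the methyl group that carries H5, and a ring carbon holds a methylphenyl group with a cyclopropyl amide. Next to the axis of case A, N3 is bare, C6 belongs to a fused ring, C1 bears a hydrogen and C8 bears a chlorine. Going through the plane brings C6 of case A past C1 and N3 past C8. Where C6 of case A passes C1, H5···H1 closes to 1.94 Å at the saddle.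

`[n:9]1cnc2n(c(=O)[nH:15][c:13]2[c:14]1-[c:12]1[c:11](Cl)ccc[cH:10]1)-c1ccc(cc1F)F`, case B, has its benzene ring on C14 of a pyrimidine, and that pyrimidine is fused to a five-membered cyclic urea whose nitrogens carry H15 and a difluorophenyl group. Of the four atoms beside the axis of case B, C13 belongs to a fused ring, N9 is bare, C11 bears a chlorine and C10 bears a hydrogen. At the saddle point C13 of case B faces C10 and N9 faces C11. Where C13 of case B passes C10, H15···H10 closes to 1.74 Å in the transition structure.

`[cH:20]1[c:21]([c:19](Cl)ccc1)-[c:22]1[n:24]c(cc2[c:17]1[CH2:23]NC(=O)N2c1c(cccc1Cl)Cl)C1CCN(CC1)C(C)C`, case C, has its benzene ring on C22 of a pyridine, fused through C17 to a six-membered cyclic urea; the ring methylene on C17 carries H23, a urea nitrogen holds a dichlorophenyl group, and the pyridine bears an isopropylpiperidine on the carbon bonded to N24. Of the four atoms beside the axis of case C, N24 is bare, C17 belongs to a fused ring, C20 bears a hydrogen and C19 bears a chlorine. In the flat form of case C C17 lines up with C20, and N24 with C19. At the transition state, where C17 of case C meets C20, H23···H20 is down to 1.79 Å.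

The ring holding the axis has five members in case A and six in the others, and the meeting hydrogen on the heterocycle side belongs to a methyl group, a ring nitrogen and a ring methylene in turn. How do the barriers rank?

Gas-phase electronic energy is meant, counted from the starting form. The computation yields a barrier of 23.3 kcal/mol for case A. A single starting conformer stands behind each barrier. In the first minimum the twist about N7-C4 of case A is about 65°, at the transition state 22°, in the second minimum about 70°. The end of case A lies at 0.1 kcal/mol against the start, which counts as level. The next profile holds a climb of 8.8 kcal/mol to the saddle point for case B. The twist about C14-C12 of case B moves from about 60° through 1° in the transition structure to about 60°. End minus start of case B is 0.1 kcal/mol, too little to call one the lower. The last profile contains a 15.8 kcal/mol barrier for case C. The twist of one ring against the other of case C reads 7° in the transition structure, against about 75° in the first minimum and about 75° in the second minimum. The end minus the start of case C comes to 0.3 kcal/mol, and the two count as level.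

The barriers rise in the order case B, case C, case A. Each profile runs from a minimum across a saddle point to a further minimum of the same drawing. These are different molecules, so a gap in barrier need not come from the axis alone. All energies and distances here come from that single model. The potential was fitted to ωB97M-V in def2-TZVPD. The ranking concerns the paths drawn from these profiles. Each molecule has a single located saddle point here, and more may exist.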